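What could the forecaster see? The two drawn structures, the list of bonds that change, the method and the medium. What could it not see? Any number from the calculation. I hold myself to the same view for now.

I read the reactant, `N[c:6]1[cH:9][o:8][c:4](=O)[nH:3]1`. It is a ring of five atoms. N3 carries H3. N3 is bonded to C4 and to C6. C4 carries an oxygen outside the ring and is bonded to O8 inside it. O8 is bonded to C9, and C9 to C6. An amino group stands on C6.

Now the product, `N/[C:6]([CH:9]=[O:8])=[N:3]/[CH:4]=O`. It is an open chain. The former H3 stands on C4. So C4-H3 forms and N3-H3 breaks. O8 has no bond to C4 any more, so O8-C4 breaks and the ring is open. C6-N3 rises to a double bond. C9-O8 rises to a double bond. C6-C9 drops to a single bond. That is the bookkeeping, and I commit to it.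

Next, the forecaster's reasoning. The forecaster pictured a tight three-centre arrangement of N3, H3 and C4, with the hydrogen shared between its two partners. It reasoned that such a shift should be costly, because the hydrogen would be poorly bonded to both atoms at once. The forecaster judged the ring carbon-oxygen bond to be strong and part of a delocalised unit. It thought that breaking this bond would also cost the cyclic conjugation of the reactant. The forecaster held that the amino group and the new aldehyde would help but would leave these costs uncompensated. The barrier was therefore expected to be high. For the geometry, the forecaster expected C4-H3 to be stretched beyond its final length. It expected O8-C4 to be substantially but incompletely broken. With a shared hydrogen and a partly intact ring bond, the forecaster judged that the transition state should be central.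

Now the saddle point itself. The calculation gives C4-H3 at 1.26 Å and N3-H3 at 1.54 Å and O8-C4 at 1.50 Å at the transition state. For reference, it gives an N3-H3 distance of 1.00 Å in the reactant as the data set optimised it and an O8-C4 distance of 1.36 Å. In the product it gives a C4-H3 distance of 1.10 Å in the product as the data set optimised it. The vibrational analysis gives a single imaginary frequency of 1259i cm-1.

How far has each bond come? I need a convention here: charges are IAO charges and bond orders are Wiberg bond orders in the IAO basis, at B3LYP-D3(BJ)/def2-SVP on the data set's geometries. On the two bonds to hydrogen: C4-H3 stands at 56% of its change in bond order at the transition state, and N3-H3 stands at 72% of its change in bond order. On the ring bond: O8-C4 stands at 30% of its change in bond order. I set the ring bond against the forming one: at the transition state, O8-C4 is less advanced than C4-H3. I set it against the breaking one: the bond order of N3-H3 at the transition state, 0.25, is smaller than that of O8-C4, 0.72. Over all three, on average the three forming and breaking bonds stand at 53% of their change in bond order at the transition state. The calculation also gives a synchronicity of 0.78 at the transition state.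

What about the hydrogen's charge? The calculation gives a charge of 0.29 e on H3 in the reactant as the data set optimised it. At the saddle point it gives a charge of 0.19 e on H3 at the transition state.

Now I need energies. A word on convention: what follows is enthalpy at ωB97X-D3/def2-TZVP in the gas phase wherever nothing else is named, with each barrier counted from the reactant as the data set optimised it. The energies at ωB97X-D3/def2-TZVP are those of the data set of Grambow, Pattanaik and Green; the set checked that the motion of the imaginary mode fits the bonds that change and reports no path followed down from the saddle point; bond orders, charges and any energy named at B3LYP-D3(BJ)/def2-SVP are ours, on the data set's geometries. The calculation gives a 75.0 kcal/mol barrier in enthalpy at ωB97X-D3/def2-TZVP in the gas phase (above the reactant as the data set optimised it). Between the two sides it gives a reaction energy of 18.4 kcal/mol in enthalpy at ωB97X-D3/def2-TZVP in the gas phase (between the two sides as the data set optimised them). For the way back it gives a 56.6 kcal/mol reverse barrier in enthalpy at ωB97X-D3/def2-TZVP in the gas phase (above the product as the data set optimised it).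

Now the verdicts, one at a time. On the barrier: the blind forecast of 52.0 kcal/mol for the barrier in enthalpy at ωB97X-D3/def2-TZVP in the gas phase (above the reactant as the data set optimised it) came out 23.0 kcal/mol too low. On the forming bond: the blind forecast of 1.35 Å for C4-H3 at the transition state came out 0.09 Å too long, which counts as a hit. On the ring bond: the forecast of 1.95 Å for O8-C4 came out 0.45 Å too long. On the position of the saddle point: the blind forecast that the transition state would be central holds: this is a central transition state.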